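The bonds to be made and broken are read off the labels of `C[Si](C)(C)C[n:8]1[n:3][n:4][c:6](C)[n:5]1>>C[Si](C)(C)C[N-:8][N+:5]#[C:6]C.[N:4]#[N:3]`: C6-N4 and N8-N3 break, and no bond forms between atoms that start apart. The step drawn here, read from left to right, is a loss of dinitrogen from a 2-substituted tetrazole to a nitrile imine. The reactant `C[c:6]1[n:4][n:3][n:8](C[Si](C)(C)C)[n:5]1` is a five-membered ring of four nitrogens and one carbon, in the sequence N8, N3, N4, C6, N5. C6 carries a methyl group. N8 carries a methylene group, and that methylene is bonded to a silicon with three methyl groups. N3, N4 and N5 carry no substituent. The atoms N3 and N4 leave as `[N:4]#[N:3]`, dinitrogen, and N3-N4 rises to a triple bond. The other product, `C[C:6]#[N+:5][N-:8]C[Si](C)(C)C`, is an open chain: the methyl carbon, then C6, N5, N8 and the methylene. C6-N5 rises to a triple bond. N5 bears a formal positive charge, and N8, with two neighbours, bears a formal negative charge. Each barrier stands above the reactant at its lowest located minimum; the level is B3LYP-D3(BJ)/def2-SVP throughout, and the kind of energy is electronic; no structure was relaxed in a solvent model: each such model acts on the gas-phase geometries as they are. In the gas phase this step's barrier is 45.3 kcal/mol; in a conductor-like polarizable continuum model of acetonitrile it is 47.7 kcal/mol, a shift of +2.4 kcal/mol with the change of medium. In the class as counted, 274 steps, the median shift of the barrier is +3.0 kcal/mol; eight of ten lie between +1.0 kcal/mol and +3.6 kcal/mol; this step belongs to those counted and lies within that span. Turning to a further step of this class, the estimate of the barrier in the conductor-like model of acetonitrile is the value in the gas phase plus 3.0 kcal/mol, in most cases within 2.0 kcal/mol (so far does the span reach from its median); no error of a continuum model is in that margin, only the spread of the shift; at 2.0 kcal/mol the margin is over half of the median's 3.0 kcal/mol: the rule says which way the barrier shifts rather than how far. Worked through for this step, 45.3 kcal/mol plus 3.0 kcal/mol equals 48.3 kcal/mol; in the conductor-like model of acetonitrile the calculation finds 47.7 kcal/mol, a distance of 0.6 kcal/mol, inside the margin; without the 3.0 kcal/mol of the rule the gap is 2.4 kcal/mol.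

How often such an estimate holds was counted on some computed cases of the class; for further cases it may hold less often.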